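I begin with the drawing: `CS(=O)(=O)[N:9]=[N+:4]=[N-:3].COC[C:8](C(=O)OC)=[CH2:7]>>COC[C@:8]1(C(=O)OC)[N:9](S(C)(=O)=O)[N:4]=[N:3][CH2:7]1`. N9 carries the methylsulfonyl group. N4 stands in the middle of the chain, and N3 is its bare end. C8 carries the ester group and a methoxymethyl arm. C7 is a methylene end.

Now the bonds. N9-C8 is a new bond. N3-C7 is a new bond. C8-C7 drops to a single bond. N9-N4 drops to a single bond. A ring of five atoms closes.

As drawn, from left to right, this step is a 1,3-dipolar cycloaddition of an azide to an alkene.

What would someone expect from these structures alone? The forecaster reasoned that the sulfonyl group pulls electron density out of the azide. It reasoned that the ester group leaves the alkene electron-poor as well. The forecaster judged the two molecules poorly matched, and it expected that mismatch to raise the barrier. The two groups on C8 were also expected to add to the barrier. For the overall energy, the forecaster reasoned that swapping a carbon-carbon pi bond and the weak pi bonding of the azide for two new sigma bonds should release energy. It expected the lost conjugation of the ester and the quaternary C8 to temper that gain.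

I need real energies now. The level is ωB97M-V/def2-TZVP//B3LYP-D3(BJ)/def2-SVP in the gas phase and the energies are given in electronic energy, unless something else is named; a barrier is counted from the separated molecules.

How high is the saddle point? The calculation gives a barrier in electronic energy above the separated molecules at ωB97M-V/def2-TZVP//B3LYP-D3(BJ)/def2-SVP in the gas phase that comes to 16.7 kcal/mol.

The blind forecast of 22.0 kcal/mol for the barrier in electronic energy above the separated molecules at ωB97M-V/def2-TZVP//B3LYP-D3(BJ)/def2-SVP in the gas phase lies 5.3 kcal/mol over the calculated value.

A second count gives a barrier in electronic energy above the complex of the two partners at ωB97M-V/def2-TZVP//B3LYP-D3(BJ)/def2-SVP in the gas phase that comes to 23.7 kcal/mol.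

That settles the count for this method. I turn to the method that built the geometries.

Counted from the complex of the two partners the barrier in electronic energy at B3LYP-D3(BJ)/def2-SVP in the gas phase is 11.7 kcal/mol higher than counted from the separated molecules. Keep basis-set superposition in mind: with a double-zeta basis, partners that sit close use each other's basis functions, so the complex and the saddle point both come out a few kcal/mol too low relative to the separated molecules.

I keep the geometries and change the method.

With the saddle point and the minima on both sides kept as optimised at B3LYP-D3(BJ)/def2-SVP, the barrier in electronic energy above the separated molecules in the gas phase comes to 7.1 kcal/mol at B3LYP-D3(BJ)/def2-SVP, 14.1 kcal/mol at PBE0-D3(BJ)/def2-TZVP, 12.6 kcal/mol at ωB97X-D/def2-SVP, 19.3 kcal/mol at ωB97X-D/def2-TZVP and 16.7 kcal/mol at ωB97M-V/def2-TZVP.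

I take the shifts one by one.

Set against B3LYP-D3(BJ)/def2-SVP, PBE0-D3(BJ)/def2-TZVP//B3LYP-D3(BJ)/def2-SVP raises the barrier, counted from the separated molecules, by 7.0 kcal/mol, both in electronic energy in the gas phase.

Next, set against B3LYP-D3(BJ)/def2-SVP, ωB97X-D/def2-SVP//B3LYP-D3(BJ)/def2-SVP raises the barrier, counted from the separated molecules, by 5.5 kcal/mol, both in electronic energy in the gas phase.

Then, set against B3LYP-D3(BJ)/def2-SVP, ωB97X-D/def2-TZVP//B3LYP-D3(BJ)/def2-SVP raises the barrier, counted from the separated molecules, by 12.3 kcal/mol, both in electronic energy in the gas phase.

Now I go to the end of the step.

The path closes with a reaction energy of -23.0 kcal/mol in electronic energy between the minima at the two ends of the path at ωB97M-V/def2-TZVP//B3LYP-D3(BJ)/def2-SVP in the gas phase.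

The geometry's own method has a reaction energy of -19.1 kcal/mol in electronic energy between the minima at the two ends of the path at B3LYP-D3(BJ)/def2-SVP in the gas phase.

I also note a reaction energy of -30.1 kcal/mol in electronic energy between the separate, relaxed molecules of the two sides at ωB97M-V/def2-TZVP//B3LYP-D3(BJ)/def2-SVP in the gas phase.

The blind forecast of -25.0 kcal/mol for the reaction energy in electronic energy between the separate, relaxed molecules of the two sides at ωB97M-V/def2-TZVP//B3LYP-D3(BJ)/def2-SVP in the gas phase lies 5.1 kcal/mol over the calculated value.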